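A: The forecaster could see the drawing, the bonds that change and what was asked. It could see nothing that the calculation produced. The drawing is `c1ccc(cc1)C[N:8](CC)Cc1ccc(cc1)-c1oc2c(n1)cccc2.C[CH2:6][Br:1]>>c1ccc2c(oc(-c3ccc(cc3)C[N+:8]([CH2:6]C)(CC)Cc3ccccc3)n2)c1.[Br-:1]`.

B: What stands on the reacting atoms?

A: N8 in the substrate bears an ethyl group, a benzyl group and a second benzyl group whose ring carries a benzoxazole. C6 is the methylene carbon of the bromoethane, bonded to Br1 and a methyl group. N8-C6 forms and C6-Br1 breaks. The product has a positive charge on N8, beside a bromide ion. In kind, the step is a displacement of halide from an alkyl halide by a tertiary amine.

B: What did the forecaster make of the barrier?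

A: The forecaster reasoned that two neutral partners must become separated charges. It thought that only their mutual attraction and the polarizable rings would ease this. It judged that the nitrogen should be a fairly good nucleophile.

B: And against that?

A: The forecaster expected the groups on N8 and the methyl group on C6 to hinder the backside approach and to raise the barrier. It expected bromide as the leaving group to lower it.

B: And the two lengths?

A: The forecaster reasoned that separating the charges would demand a considerable stretch of C6-Br1. It expected N8-C6 to stay clearly longer than a finished bond. It expected the groups on N8 to prevent a closer approach. It guessed one figure for the barrier and one for each length.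

B: Then to the calculation. What stands behind its numbers?

A: Energies and structures rest on OrbMol v2, a neural network potential. The zero is the complex of the two partners, in gas-phase free energy (1 atm, 298 K, low modes treated after Grimme), unless noted.

B: How high is the climb?

A: The climb comes out as a 36.4 kcal/mol barrier. The blind forecast of 26.0 kcal/mol for the barrier was 10.4 kcal/mol too low. The path began from one starting conformer.

B: What do the two bonds look like at the saddle point?

A: Charges and Wiberg bond orders stem from GFN2-xTB. The calculation finds an N8-C6 bond order of 0.35 in the transition state and a C6-Br1 bond order of 0.51.

B: What length does C6-Br1 have?

A: The computed structures show C6-Br1 at 1.96 Å in the path's first minimum and a C6-Br1 distance of 2.55 Å in the transition state. The forecast of 2.58 Å for C6-Br1 lay 0.03 Å too long.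

B: And N8-C6?

A: Here the structures give an N8-C6 separation of 1.51 Å at the product end and an N8-C6 distance of 2.01 Å at the saddle point. The forecast of 2.05 Å for N8-C6 came out 0.04 Å too long. The potential approximates ωB97M-V/def2-TZVPD.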